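`CC(C)C[C:3]#[C:6][CH2:4][O:5][S:1]C`

S1 carries a methyl group and is joined to O5; O5 sits on the methylene carbon C4, and C4 is joined to the alkyne carbon C6, whose partner C3 bears an isobutyl group. The step as drawn is `CC(C)C[C:3]#[C:6][CH2:4][O:5][S:1]C>>CC(C)C[C:3]([S@:1](C)=[O:5])=[C:6]=[CH2:4]`. As drawn, from left to right, this step is a [2,3]-sigmatropic rearrangement of a propargylic sulfenate to an allenyl sulfoxide. Of the drawn bonds, C3-S1 forms and C4-O5 breaks. In the drawn product C6-C4 rises to a double bond, O5-S1 rises to a double bond, and the triple bond C3-C6 drops to a double bond. The atoms C3, C6, C4, O5 and S1 form a ring of five atoms at the transition state.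

From these structures, the height of the barrier would rest on how easily that ring can be reached. The forecaster reasoned that the cyclic array should be geometrically accessible. It reasoned that the sulfur lone pair would be well placed to attack C3. It assumed that no high-energy intermediate would be involved. For the energy of the whole step, the forecaster judged that a weak sulfur-oxygen single bond and a carbon-oxygen single bond would be traded for a strong sulfoxide bond and a new carbon-sulfur bond. Turning the alkyne into an allene was expected to carry a cost. The forecaster concluded that sulfoxide formation would more than repay that cost and that the step should be clearly exothermic.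

What follows is electronic energy at ωB97M-V/def2-TZVP on geometries from B3LYP-D3(BJ)/def2-SVP in the gas phase, with each barrier counted from the reactant at its lowest located minimum, wherever nothing else is named. The calculation arrives at a barrier that comes to 23.7 kcal/mol above the reactant at its lowest located minimum, in electronic energy at ωB97M-V/def2-TZVP//B3LYP-D3(BJ)/def2-SVP in the gas phase. On the height of this climb, the blind forecast of 24.0 kcal/mol for the barrier in electronic energy above the reactant at its lowest located minimum at ωB97M-V/def2-TZVP//B3LYP-D3(BJ)/def2-SVP in the gas phase proved 0.3 kcal/mol too high, which counts as a hit.

The same saddle point carries a different number in each kind of energy. With zero-point energy the step shows a barrier that comes to 21.9 kcal/mol above the reactant at its lowest located minimum, in electronic energy with zero-point energy at ωB97M-V/def2-TZVP//B3LYP-D3(BJ)/def2-SVP in the gas phase. Passing to enthalpy, the step has a barrier that comes to 21.6 kcal/mol above the reactant at its lowest located minimum, in enthalpy at ωB97M-V/def2-TZVP//B3LYP-D3(BJ)/def2-SVP in the gas phase. The harmonic treatment brings a barrier that comes to 22.4 kcal/mol above the reactant at its lowest located minimum, in free energy (harmonic, 1 atm) at ωB97M-V/def2-TZVP//B3LYP-D3(BJ)/def2-SVP in the gas phase. A standard state fixes the reference at which each species' free energy is counted, and for dissolved species that reference is a fixed molar concentration. On that footing the harmonic treatment shows a barrier that comes to 22.4 kcal/mol above the reactant at its lowest located minimum, in free energy (harmonic, 1 M) at ωB97M-V/def2-TZVP//B3LYP-D3(BJ)/def2-SVP in the gas phase. Treating the low modes after Grimme yields a barrier that comes to 22.2 kcal/mol above the reactant at its lowest located minimum, in free energy (low modes after Grimme, 1 atm) at ωB97M-V/def2-TZVP//B3LYP-D3(BJ)/def2-SVP in the gas phase. The same treatment at the molar reference yields a barrier that comes to 22.2 kcal/mol above the reactant at its lowest located minimum, in free energy (low modes after Grimme, 1 M) at ωB97M-V/def2-TZVP//B3LYP-D3(BJ)/def2-SVP in the gas phase.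

The count can also open at the minimum at the reactant end of the path, and that zero yields a barrier that comes to 23.7 kcal/mol above the minimum at the reactant end of the path, in electronic energy at ωB97M-V/def2-TZVP//B3LYP-D3(BJ)/def2-SVP in the gas phase.

The step closes with a -0.5 kcal/mol reaction energy between the minima at the two ends of the path, in electronic energy at ωB97M-V/def2-TZVP//B3LYP-D3(BJ)/def2-SVP in the gas phase. The path also has an 8.8 kcal/mol reaction energy between the minima at the two ends of the path, in electronic energy at B3LYP-D3(BJ)/def2-SVP in the gas phase. The calculation adds a -1.6 kcal/mol reaction energy between the reactant and the product, each at its lowest located minimum, in electronic energy at ωB97M-V/def2-TZVP//B3LYP-D3(BJ)/def2-SVP in the gas phase. The blind forecast of -19.0 kcal/mol for the reaction energy in electronic energy between the reactant and the product, each at its lowest located minimum at ωB97M-V/def2-TZVP//B3LYP-D3(BJ)/def2-SVP in the gas phase proved 17.4 kcal/mol too low.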